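Let us begin with what the forecaster could see. The forecaster sees the structures, the bonds that change, the level and the medium, and it sees no number of the calculation. So we put the step on the board just as it saw it: `C[C:8](=O)[C@@H:6](C)/[CH:9]=[CH:4]/C>>C[C:8](=O)[C@@H:4](C)/[CH:9]=[CH:6]\C`.

Reading the left side, C6 carries a hydrogen, a methyl group and the acetyl carbon C8, and it is joined to C9. C9 is double-bonded to C4, and C4 carries the second methyl group. The alkene is drawn trans. On the right side C8 sits on C4, the double bond lies between C9 and C6, and the alkene is drawn cis. So C8-C4 forms and C6-C8 breaks. C6-C9 rises to a double bond, and C9-C4 drops to a single bond. The acetyl group has moved from one end of a three-carbon unit to the other.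

The forecaster reasoned that the two ends would lie nearly level in energy, since they would differ only in alkene geometry and in which carbon carries the acetyl group. It concluded that the transition state should sit centrally on the path, with the breaking and forming bonds equal in length. The forecaster argued that orbital symmetry would disfavour a concerted shift of a carbon group with retention. It expected any concerted saddle point to be a stretched, diradicaloid arrangement, with C8 weakly bound to both ends of the allyl unit. Both partial bonds should therefore be long. The forecaster thought that the carbonyl group and the delocalised allyl fragment would help somewhat. It reasoned that breaking a carbon-carbon single bond against a weak new contact would still be costly.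

Now the calculation, starting from the two ends of the path. The optimised structures have a C6-C8 distance of 1.53 Å at the reactant end of the path and a C8-C4 distance of 1.54 Å at the product end of the path.

On to the energies: barriers are counted from the minimum at the reactant end of the path; unless something else is named they are given in electronic energy, in the gas phase, at ωB97M-V/def2-TZVP//B3LYP-D3(BJ)/def2-SVP. The isomerisation carries a 0.6 kcal/mol reaction energy in electronic energy between the minima at the two ends of the path at ωB97M-V/def2-TZVP//B3LYP-D3(BJ)/def2-SVP in the gas phase. The climb to the saddle point is a barrier in electronic energy above the minimum at the reactant end of the path at ωB97M-V/def2-TZVP//B3LYP-D3(BJ)/def2-SVP in the gas phase that comes to 66.1 kcal/mol. The blind forecast of 55.0 kcal/mol for the barrier in electronic energy above the minimum at the reactant end of the path at ωB97M-V/def2-TZVP//B3LYP-D3(BJ)/def2-SVP in the gas phase lies 11.1 kcal/mol under the calculated value.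

What does the saddle point look like? The reacting atoms form a ring of four atoms there. The new link to the acetyl carbon appears as a C8-C4 distance of 2.10 Å at the transition state; the forecast of 2.25 Å for C8-C4 is 0.15 Å longer than the calculated value and counts as a hit. The old link appears as a C6-C8 distance of 2.11 Å. The forecast of 2.25 Å for C6-C8 is 0.14 Å longer than the calculated value and counts as a hit.

To ask how far each bond has travelled, we need one more convention: charges are IAO charges and bond orders are Wiberg bond orders in the IAO basis, at B3LYP-D3(BJ)/def2-SVP. Around the migrating carbon we find C8-C4 with a bond order of 0.38 at the transition state and C6-C8 with a bond order of 0.38. Inside the three-carbon unit we find C6-C9 with a bond order of 1.27 and C9-C4 with a bond order of 1.30.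

Now the charges, atom by atom. On the migrating carbon we set 0.39 e on C8 at the reactant end of the path beside 0.39 e on C8 at the transition state. At the carbon that gives up the acetyl group we set -0.14 e on C6 at the reactant end of the path beside -0.20 e on C6 at the transition state. At the carbon that receives it we set -0.12 e on C4 at the reactant end of the path beside -0.20 e on C4 at the transition state.

Back to the two bonds on the board. C8-C4 has made 40% of its change in bond order, and C6-C8 has made 62% of its change in bond order. At the transition state, C6-C8 is further along than C8-C4. The two forming and breaking bonds have made 51% of their change in bond order on average at the transition state. The calculation assigns the step a synchronicity of 0.78 at the transition state, and the path runs in one stage. As for where the saddle point stands along that path, the blind forecast that the transition state would be central holds: the transition state is central.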